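The forecaster's first thought on seeing the drawing went to its two sides: `CC(=O)N[C:8](=[CH2:9])[CH2:3][CH2:4][C:7](NC(C)=O)=[CH2:6]>>CC(=O)N[C:8]([CH2:9][CH2:6][C:7](NC(C)=O)=[CH2:4])=[CH2:3]`. The forecaster reasoned that both sides were the same compound. It concluded that the transition state must be symmetric and that the breaking and forming bonds would have equal lengths. That symmetry should also put the transition state centrally between reactant and product.

Now the drawing itself. A chain of six carbons runs C9, C8, C3, C4, C7, C6, with a double bond at each end and the single bond C3-C4 in the middle. C8 and C7 each carry a nitrogen bearing an acetyl group, and C9 and C6 are the methylene ends. C9-C6 forms and C3-C4 breaks. C8-C3 and C4-C7 each rise to a double bond, while C9-C8 and C7-C6 each drop to a single bond. The step drawn here, read from left to right, is a Cope rearrangement. The molecules on the two sides of this step are the same, though atoms have changed places: the step is degenerate.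

The forecaster pictured the boat arrangement as a costly one, since the two allyl halves would lie face to face in an eclipsed way. It reasoned that this eclipsing and the contact between the central carbons of the two halves should push up the barrier of the unsubstituted parent. The forecaster argued that groups on C8 and C7 should help the transition state once it took on radical character at those carbons. It judged the amide nitrogen a weaker donor than a free amine, but it thought the group could still spread spin onto nitrogen and the carbonyl. From this it expected a tighter transition state with both partial bonds shortened, and it expected a moderate lowering of the barrier, since the amide groups would take no direct part. The forecaster concluded with one figure for the barrier and one shared figure for both partial bonds.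

In the calculation the saddle point carries a single imaginary frequency of 519i cm-1. Along the path the bonds change in one stage. The new bond ends as C9-C6 at 1.55 Å at the product end of the path, and the optimised saddle point has C9-C6 at 2.11 Å at the transition state. The forecast of 1.90 Å for C9-C6 came out 0.21 Å too short. The breaking bond starts as C3-C4 at 1.55 Å at the reactant end of the path, and the saddle point has C3-C4 at 2.10 Å at the transition state. The forecast of 1.90 Å for C3-C4 came out 0.20 Å too short. Side by side, C9-C6 at the transition state, 2.11 Å, and C3-C4, 2.10 Å, are about the same.

For the question of how far the bonds have come, by bond order is meant the Wiberg bond order in the IAO basis, by charge the IAO charge, at B3LYP-D3(BJ)/def2-SVP. The saddle point has a bond order of 0.48 for C9-C6 at the transition state and a bond order of 0.48 for C3-C4. Around the ring stand a bond order of 1.38 for C8-C3 and a bond order of 1.38 for C4-C7. Alongside them stand a bond order of 1.38 for C9-C8 and a bond order of 1.38 for C7-C6. C9-C6 stands at 48% of its change in bond order, and C3-C4 stands at 52% of its change in bond order. On average the two forming and breaking bonds stand at 50% of their change in bond order. At the transition state, C3-C4 and C9-C6 are about equally far along. On where the saddle point lies along the path: the blind forecast that the transition state would be central holds: the transition state is central.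

That leaves the height of the climb: what follows is electronic energy at ωB97X-D/def2-TZVP on geometries from B3LYP-D3(BJ)/def2-SVP in the gas phase, with each barrier counted from the reactant at its lowest located minimum, wherever nothing else is named. Between the two ends of the step the calculation has a reaction energy of 0.0 kcal/mol at ωB97X-D/def2-TZVP//B3LYP-D3(BJ)/def2-SVP in the gas phase, in electronic energy, between the reactant and the product, each at its lowest located minimum. Turning to a surrounding medium, going from the gas phase to the SMD (solvation model based on density) continuum model of acetonitrile at B3LYP-D3(BJ)/def2-SVP, in electronic energy, raises the barrier, counted from the reactant at its lowest located minimum, by 2.0 kcal/mol. For the other medium, going from the gas phase to the SMD (solvation model based on density) continuum model of toluene at B3LYP-D3(BJ)/def2-SVP, in electronic energy, raises the barrier, counted from the reactant at its lowest located minimum, by 1.3 kcal/mol. Across the methods, the barrier in electronic energy above the reactant at its lowest located minimum in the gas phase, always with the saddle point and the minima on both sides as optimised at B3LYP-D3(BJ)/def2-SVP, comes to 39.5 kcal/mol at B3LYP-D3(BJ)/def2-SVP, 38.8 kcal/mol at B3LYP-D3(BJ)/6-31G(d), 41.8 kcal/mol at PBE0-D3(BJ)/def2-TZVP, 45.6 kcal/mol at ωB97M-V/def2-TZVP and 45.9 kcal/mol at ωB97X-D/def2-TZVP. The blind forecast of 38.0 kcal/mol for the barrier in electronic energy above the reactant at its lowest located minimum at ωB97X-D/def2-TZVP//B3LYP-D3(BJ)/def2-SVP in the gas phase came out 7.9 kcal/mol too low.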